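Before any energy is quoted, which bonds have to change? In `C/[C:5](=[N:1]/[NH:3][C:8](N)=O)[OH:7]` the hydroxyl oxygen O7 sits on C5, and the carbamoyl carbon C8 sits on N3. The products are `C[C-:5]=[N+:1]=[NH:3]` and `N[C:8](=O)[OH:7]`. To get there, C8-O7 forms, C5-O7 breaks and N3-C8 breaks. The hydroxyl group thus leaves C5 and ends up on C8, while the chain of C5, N1 and N3 is set free as a fragment of its own. At the saddle point the reacting atoms form a ring of five atoms: C5, N1, N3, C8 and O7.

What has to be fixed before a barrier means anything? The convention comes now: unless something else is named, an energy here is an electronic energy at B3LYP-D3(BJ)/def2-SVP in the gas phase, and a barrier is counted from the minimum at the reactant end of the path. The saddle point and the minima on both sides were optimised there; every other level is a single point on those geometries.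

How high is the climb where the geometry was found? The calculation gives a barrier of 85.7 kcal/mol in electronic energy above the minimum at the reactant end of the path at B3LYP-D3(BJ)/def2-SVP in the gas phase. And where does the path end? It gives a reaction energy of 43.5 kcal/mol in electronic energy between the minima at the two ends of the path at B3LYP-D3(BJ)/def2-SVP in the gas phase.

A sceptic asks next how much of this belongs to the functional and basis set chosen. What does the second functional give? The calculation yields a barrier of 87.6 kcal/mol in electronic energy above the minimum at the reactant end of the path at M06-2X/def2-TZVP//B3LYP-D3(BJ)/def2-SVP in the gas phase. Against the geometry's own level, going from B3LYP-D3(BJ)/def2-SVP to M06-2X/def2-TZVP//B3LYP-D3(BJ)/def2-SVP, in electronic energy in the gas phase, raises the barrier, counted from the minimum at the reactant end of the path, by 1.9 kcal/mol. For the two ends of the path it gives a reaction energy of 46.0 kcal/mol in electronic energy between the minima at the two ends of the path at M06-2X/def2-TZVP//B3LYP-D3(BJ)/def2-SVP in the gas phase.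

And the third functional? Here the calculation yields a barrier of 87.2 kcal/mol in electronic energy above the minimum at the reactant end of the path at ωB97M-V/def2-TZVP//B3LYP-D3(BJ)/def2-SVP in the gas phase, beside a reaction energy of 48.6 kcal/mol in electronic energy between the minima at the two ends of the path at ωB97M-V/def2-TZVP//B3LYP-D3(BJ)/def2-SVP in the gas phase. As for the shift, going from B3LYP-D3(BJ)/def2-SVP to ωB97M-V/def2-TZVP//B3LYP-D3(BJ)/def2-SVP, in electronic energy in the gas phase, raises the barrier, counted from the minimum at the reactant end of the path, by 1.5 kcal/mol.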